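Start at the reactant end of the path, with every bond still in place: one neutral molecule, built around a five-membered ring of four nitrogens and one carbon, with a six-membered ring hanging off each of two ring atoms. The whole reaction as drawn, with labels: `c1ccc(-[n:3]2[n:1][n:7][c:6](-c3ccccn3)[n:2]2)cc1>>c1ccc([N-:3][N+:2]#[C:6]c2ccccn2)cc1.[N:1]#[N:7]`.

The step drawn here, read from left to right, is a loss of dinitrogen from a 2,5-disubstituted tetrazole to a nitrile imine.

Walk round the ring in the reactant: N3, N1, N7, C6, N2, and back to N3. N3 bears the phenyl group. C6 bears the pyridine ring, attached through the pyridine carbon right next to the pyridine nitrogen. N1, N7 and N2 bear nothing beyond their ring neighbours. N2 is the ring atom between the two substituted positions, bonded to both N3 and C6.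

Two bonds break: C6-N7 and N3-N1. These two cuts lie on either side of the neighbouring pair N1 and N7, so that pair leaves the ring as one unit, still bonded to each other, and is the dinitrogen molecule on the right of the arrow. No bond forms between atoms that were apart in the reactant.

What stays behind is the open chain N3, N2, C6, with N2 in the middle. N3 keeps its phenyl group and now has N2 as its only other neighbour. C6 keeps its pyridine ring and now has N2 as its only other neighbour. As drawn, N3 carries a formal negative charge and N2 a formal positive charge, and the chain as a whole is neutral. In the product, C6-N2 is drawn as a triple bond. N1-N7 is the triple bond of dinitrogen. In the reactant, both of these are bonds of the ring.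

Each breaking bond joins a substituted atom to a bare nitrogen: C6-N7 runs from the carbon with the pyridine ring to N7, and N3-N1 runs from the nitrogen with the phenyl group to N1. No bond inside the phenyl group or the pyridine ring is on the list of changes.

At B3LYP-D3(BJ)/def2-SVP in the gas phase: electronic energies, counted from the minimum at the reactant end of the path; a bond's progress is the share made of its change in Wiberg bond order between the path's two ends. 38.3 kcal/mol is the barrier, +17.1 kcal/mol the reaction energy. The saddle point has C6-N7 at 1.79 Å (bond order 0.52) and N3-N1 at 2.25 Å (bond order 0.27). On the mean the two breaking bonds have come 70% of their way at the saddle point; the 74 steps of its class computed alike show a median of 68%, eight of ten between 67% and 71%: this step lies at the upper edge of that span, within a point of its end. Up to a reaction energy of +20.4 kcal/mol, their median, these steps make up the less uphill half, with saddle points at a median of 68%; the other half at 69%: within a point of each other: in this class the two halves do not part; this step is of the less uphill half. Over 87 classes computed alike the classes' saddle points lie at a median of 27% in the most downhill third of the classes, by their median reaction energies (-107.9 kcal/mol to -31.5 kcal/mol), of 39% in the middle third and of 51% in the third at the uphill end (-9.5 kcal/mol to +39.7 kcal/mol); this step's class, at +20.4 kcal/mol, stands in the last third; for related steps textbooks know this direction, the more downhill the earlier the saddle point, as the Hammond postulate. Eight of ten or more of the steps of this step's class keep within 3 points of its median; allow for as much on a next step of the class.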